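Which bonds have to be made and which have to be broken, and between which labelled atoms, to carry `CC[N+:8](=[CH2:2])[O-:9].NC(=O)[CH:1]=[CH2:7]>>CC[N:8]1[CH2:2][C@@H:1](C(N)=O)[CH2:7][O:9]1` from its left side to its right?

The step drawn here, read from left to right, is a 1,3-dipolar cycloaddition of a nitrone to an alkene.

Two bonds must be made: C2-C1, from the methylene carbon of the nitrone to the alkene carbon that bears the carbamoyl group, and O9-C7, from the nitrone oxygen to the methylene end of the alkene. No bond between labelled atoms has to be broken outright. C2-N8 drops to a single bond, and C1-C7 drops to a single bond.

In the nitrone, `CC[N+:8](=[CH2:2])[O-:9]`, N8 bears the ethyl group and a formal positive charge, O9 bears a formal negative charge, and C2 carries two hydrogens. In the alkene, `NC(=O)[CH:1]=[CH2:7]`, which is a primary amide, C1 bears the carbamoyl group and one hydrogen, and C7 carries two hydrogens.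

The one product, `CC[N:8]1[CH2:2][C@@H:1](C(N)=O)[CH2:7][O:9]1`, is an isoxazolidine, a saturated ring of five atoms. The nitrone supplies three of these ring atoms, C2, N8 and O9, and the alkene supplies the other two, C1 and C7. The product carries no formal charge. C1 is a stereocentre in the product, and the drawing gives it one configuration.

The geometries, the harmonic frequencies and the energies all come from one level, B3LYP-D3(BJ)/def2-SVP in the gas phase; a reaction energy here is the product side's energy less the reactant side's, taken between the separate, relaxed molecules of the two sides; throughout this class two molecules become one; 298.15 K, every species an ideal gas at 1 atm.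

The electronic reaction energy of this step, -32.4 kcal/mol, becomes -14.2 kcal/mol in free energy: the correction amounts to +18.2 kcal/mol.

By itself the entropy term is +14.7 kcal/mol: of two molecules' translation and rotation only one molecule's is left in the product; the remaining +3.5 kcal/mol of the correction comes from zero-point energy and thermal enthalpy.

Whatever the class, over 22,021 computed steps in which two molecules become one, the largest with 28 non-hydrogen atoms, the median of the corrections is +18.1 kcal/mol and four in five fall between +16.1 kcal/mol and +19.7 kcal/mol; where no class is known, add 18.1 kcal/mol to the electronic reaction energy and keep a margin of 2.0 kcal/mol. That count is mostly of cycloadditions, though, and a whole class of any kind can lie outside its margin, often at about 15 kcal/mol.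

+17.5 kcal/mol is the median correction of 493 counted steps of this one class; four in five of them lie from +16.6 kcal/mol to +18.5 kcal/mol; this step lies inside that range.

With the class known, add 17.5 kcal/mol to a further step's electronic reaction energy to get the one in free energy, with a margin of 1.0 kcal/mol, as far as that range reaches from the median; what the margin covers is the correction's spread, not the error of a reaction energy.

On this step, by the count of molecules alone, -32.4 kcal/mol plus 18.1 kcal/mol gives -14.3 kcal/mol, 0.1 kcal/mol from the computed -14.2 kcal/mol: inside the count's margin of 2.0 kcal/mol.

The class's rule, worked likewise: -32.4 kcal/mol plus 17.5 kcal/mol gives -14.9 kcal/mol, 0.7 kcal/mol from the computed -14.2 kcal/mol, inside the class's margin of 1.0 kcal/mol; here the coarser rule comes nearer.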